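Question: for the cleavage `[H]/N=[C:4]1\[O:6][CH2:3][C@@:7]12CN2>>N=[C:4]=[C:7]1CN1.[O:6]=[CH2:3]`, how high is the barrier, and what does a change of level do to that number when the geometries stay as they are?

Answer. The reactant `[H]/N=[C:4]1\[O:6][CH2:3][C@@:7]12CN2` holds a four-membered ring made of C4, O6, C3 and C7. C4 carries an exocyclic imine nitrogen with one hydrogen on it and is bonded to the ring oxygen O6. C3 is a methylene group between O6 and C7. C7 is a spiro centre: besides C3 and C4 it is bonded to the methylene carbon and to the nitrogen of a three-membered aziridine ring. The products are `N=[C:4]=[C:7]1CN1`, which keeps the three-membered ring and the imine nitrogen, and formaldehyde, `[O:6]=[CH2:3]`. Reading one side against the other, C3-C7 breaks and C4-O6 breaks. C4-C7 rises to a double bond, and O6-C3 rises to a double bond. The two bonds that break lie opposite each other in the ring, so the ring falls into two pieces. At the saddle point the reacting atoms form a ring of four atoms. The saddle point and the minima on both sides of it were optimised at B3LYP-D3(BJ)/def2-SVP; every other level enters as a single point on those structures.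

Three things are open. What does the dispersion term do to the barrier? Which way, and by how much, does the barrier move at each of the two levels with the triple-zeta basis? How high is the barrier at each level?

An energy needs its convention: barriers are counted from the minimum at the reactant end of the path; unless something else is named they are given in electronic energy, in the gas phase, at B3LYP-D3(BJ)/def2-SVP.

The dispersion term is taken before the other levels: at B3LYP-D3(BJ)/def2-SVP, in electronic energy, the D3(BJ) dispersion term moves the barrier, counted from the minimum at the reactant end of the path, by 0.2 kcal/mol, which counts as about the same. For the next level the calculation gives a shift: going from B3LYP-D3(BJ)/def2-SVP to M06-2X/def2-TZVP//B3LYP-D3(BJ)/def2-SVP, in electronic energy in the gas phase, raises the barrier, counted from the minimum at the reactant end of the path, by 4.0 kcal/mol. Then comes the remaining level, where going from B3LYP-D3(BJ)/def2-SVP to ωB97M-V/def2-TZVP//B3LYP-D3(BJ)/def2-SVP, in electronic energy in the gas phase, raises the barrier, counted from the minimum at the reactant end of the path, by 4.7 kcal/mol.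

Now the barriers themselves: the calculation finds that, with the saddle point and the minima on both sides kept as optimised at B3LYP-D3(BJ)/def2-SVP, the barrier in electronic energy above the minimum at the reactant end of the path in the gas phase comes to 69.3 kcal/mol at B3LYP-D3(BJ)/def2-SVP, 69.6 kcal/mol at B3LYP/def2-SVP, 73.3 kcal/mol at M06-2X/def2-TZVP and 74.0 kcal/mol at ωB97M-V/def2-TZVP.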